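What does the barrier of this step come to in the two kinds of calculation, and what do I allow for on a next step of its class?

Let us read the groups at the reacting atoms straight off the reaction as drawn: `COC(=O)C[C:2]#[N+:5][S-:6].c1coc([CH:1]=[CH2:4])n1>>COC(=O)C[C:2]1=[N:5][S:6][C@H:1](c2ncco2)[CH2:4]1`. As drawn, from left to right, this step is a 1,3-dipolar cycloaddition of a nitrile sulfide to an alkene.

The nitrile sulfide, `COC(=O)C[C:2]#[N+:5][S-:6]`, offers a chain of three reacting atoms: C2, N5 and S6. C2 is joined to N5 by a triple bond, N5 carries a formal positive charge, and S6, at the end of the chain, carries a formal negative charge. C2 bears a methylene group, and that methylene bears a methyl ester, so the ester carbonyl carbon stands one carbon away from C2 and is itself no reacting atom.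

The alkene, `[CH2:4]=[CH:1]c1ncco1`, offers two reacting atoms. C4 is a methylene end with two hydrogens and no substituent. C1 bears one hydrogen and the oxazole ring, attached through the ring carbon that lies between the ring oxygen and the ring nitrogen. The atoms of the oxazole take no part in the bond changes.

Two bonds form in this step. C2-C4 joins the carbon end of the chain to the methylene end of the alkene, and S6-C1 joins the sulfur end to the carbon that bears the oxazole. C4-C1 drops to a single bond, and C2-N5, triple in the drawn reactant, is a double bond in the drawn product.

The product, `COC(=O)C[C:2]1=[N:5][S:6][C@H:1](c2ncco2)[CH2:4]1`, has a new five-membered ring with no formal charges on it: C2 bears the ester side chain, and C1 bears the oxazole and is a stereocentre as drawn.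

Counted from the complex of the two partners: electronic energies, gas phase, geometries from B3LYP-D3(BJ)/def2-SVP throughout. The two molecules first bind to a complex that lies 2.4 kcal/mol below them at B3LYP/def2-SVP; from the separated molecules the saddle point stands at 8.8 kcal/mol: the barriers here count from the complex, where the climb starts. The depth of the complex is no sharp number here: in a double-zeta basis close partners borrow each other's basis functions, and that lowers both the complex and the transition state by a few kcal/mol against the separated molecules. At B3LYP/def2-SVP this step's barrier is 11.2 kcal/mol, at B3LYP-D3(BJ)/def2-SVP 10.7 kcal/mol: a move by -0.5 kcal/mol. Eight of ten of the 667 steps of its class computed alike show a move between -3.8 kcal/mol and -1.2 kcal/mol, with a median of -2.7 kcal/mol: this step lies over the upper end of that span. In eight of ten or more of these steps the class's median, added to the barrier at B3LYP/def2-SVP, gave the barrier at B3LYP-D3(BJ)/def2-SVP to within 1.5 kcal/mol: on a next step of the class computed alike allow for that much. For this step the sum did not come within the allowance: 8.5 kcal/mol, 2.2 kcal/mol from its barrier at B3LYP-D3(BJ)/def2-SVP; taken as it is, the barrier at B3LYP/def2-SVP misses that at B3LYP-D3(BJ)/def2-SVP by 0.5 kcal/mol; this step is itself among the 667 steps counted.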